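Question: in the step `[H]/N=[C:2](\[N:3]=[CH2:7])[C:5](=C)C>>C=[CH:5]C.N=[C:2]=[N+:3]=[CH-:7]`, which bonds change between the named atoms, and how far does the barrier depend on the method of calculation?

The reacting atoms of `[H]/N=[C:2](\[N:3]=[CH2:7])[C:5](=C)C` carry these groups as drawn. C2 bears an imine nitrogen with its own hydrogen, and it is singly bonded to both N3 and C5. N3 is doubly bonded to C7, a methylene carbon whose two hydrogens include H7. C5 bears a methyl group and is doubly bonded to a methylene group. Its class: steps of two public data sets, computed anew, in which bonds between the same elements form, break and change their order in the same pattern.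

The reactant is one open-chain neutral molecule with no ring and no formal charge. C7 and C5 stand at the two ends of the chain C7, N3, C2, C5, and H7 sits on the C7 end. One bond forms and two break in this step. The C7-H7 bond breaks and the C5-H7 bond forms, so H7 passes from one end of the chain to the other. The C2-C5 bond breaks as well, so the single molecule gives two. The C2-N3 bond rises to a double bond.

One product is propene, `C=[CH:5]C`, where C5 bears the former H7 in the position once held by C2. The other is the open chain `[CH-:7]=[N+:3]=[C:2]=N`, where C2 is doubly bonded to each of its two nitrogens, N3 bears a formal positive charge, and C7 bears a formal negative charge and one hydrogen.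

Barriers from the minimum at the reactant end of the path, in electronic energy, in the gas phase, on geometries optimised at B3LYP-D3(BJ)/def2-SVP. From B3LYP/def2-SVP to B3LYP-D3(BJ)/def2-SVP this step's barrier goes from 79.4 kcal/mol to 79.3 kcal/mol: by -0.1 kcal/mol. That move has a median of -0.2 kcal/mol in its class (48 steps computed alike) and runs from -0.7 kcal/mol to +0.2 kcal/mol in eight of ten: this step lies inside that span. The class's median move, -0.2 kcal/mol, is small: what counts on a next step of this class computed alike is the allowance: the barrier at B3LYP/def2-SVP with the median added came within 0.5 kcal/mol of the barrier at B3LYP-D3(BJ)/def2-SVP in eight of ten or more of these steps. On this step itself 79.4 kcal/mol with the median added gives 79.2 kcal/mol, 0.1 kcal/mol from the 79.3 kcal/mol at B3LYP-D3(BJ)/def2-SVP: within that allowance; without the median added the miss is 0.1 kcal/mol; this step is one of the 48 steps counted.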